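Notes to self on this diazo step. The forecaster could see the structures, the bonds that change, the level, the medium and what was asked. It had no barrier, no distance and no other number of the calculation in front of it. The step as drawn: `COC(=O)[C:5](C(C)=O)=[N+:9]=[N-:8].c1coc(C[C:7]#[CH:2])n1>>COC(=O)[C@:5]1(C(C)=O)[N:9]=[N:8][C:7](Cc2ncco2)=[CH:2]1`. The step drawn here, read from left to right, is a 1,3-dipolar cycloaddition of a diazo compound to an alkyne. Partner A is `COC(=O)[C:5](=[N+:9]=[N-:8])C(C)=O`, which bears C5, N8 and N9, and partner B is `[CH:2]#[C:7]Cc1ncco1`, which bears C2 and C7.

Reading the drawing: C5 carries an ester group and an acetyl group, and it is joined to the nitrogen chain N9 and N8. In partner B, C2 is the terminal alkyne carbon with its hydrogen. C7 bears a methylene group that links it to an oxazole ring. Two bonds form, C5-C2 and N8-C7. C2-C7 is drawn triple in partner B and double in the product, and C5-N9 is drawn double in partner A and single in the product. The product as drawn holds a new five-membered ring with two adjacent nitrogens. Its quaternary carbon is C5, which keeps both of its carbonyl groups and gains a bond to C2.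

Now the forecast. The forecaster reasoned that the ester and acetyl groups on C5 would drain electron density from the dipole. It reasoned that the low-lying empty orbital of the dipole should meet the filled orbital of the alkyne. The forecaster judged the substituent on C7 to be essentially a neutral alkyl group, so it expected a moderate orbital gap. The forecaster inferred a barrier from that gap. For the geometry, the forecaster reasoned that the empty orbital should be largest on C5 and the filled orbital largest on C2. It concluded that C5-C2 should be the shorter of the two forming bonds and that N8-C7 should stay at the greater distance. The forecaster concluded from the two new sigma bonds and the expected barrier that the transition state should be central along the path.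

Now the calculation. The path has a single stage, with a single imaginary frequency of 481i cm-1 at the saddle point. How far apart are the reacting atoms there? The optimised structure has C5-C2 measuring 2.20 Å at the transition state. The forecast of 2.20 Å for C5-C2 turned out exactly right, which counts as a hit. The other new bond appears as N8-C7 measuring 2.13 Å. The forecast of 2.40 Å for N8-C7 turned out 0.27 Å too long. The guess that C5-C2 would be the shorter of the two forming bonds does not hold. For scale, the path closes with C5-C2 measuring 1.50 Å at the product end of the path and N8-C7 measuring 1.43 Å. The motion across the saddle point involves both new bonds: of the stretching of the two forming bonds in the imaginary mode, C5-C2 makes up 51%.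

Next, how far have the bonds come? Bond orders are Wiberg bond orders in the IAO basis and charges are IAO charges, at B3LYP-D3(BJ)/def2-SVP. The saddle point has a bond order of 0.32 for C5-C2 at the transition state and a bond order of 0.34 for N8-C7. Inside the two partners, the same structure has a bond order of 2.47 for C2-C7 and a bond order of 2.31 for N9-N8. C5-C2 has made 32% of its change in bond order, and N8-C7 has made 31% of its change in bond order. On average the two forming bonds stand at 32% of their change in bond order. Now the place of the saddle point on the path: the blind forecast that the transition state would be central does not hold: this is an early transition state.

What about the charges on the carbons that join? On C5 the calculation has -0.17 e on C5 at the reactant end of the path and -0.06 e on C5 at the transition state. C2 has -0.21 e on C2 at the reactant end of the path and -0.21 e on C2 at the transition state.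

Energies next. What follows is electronic energy with zero-point energy at ωB97M-V/def2-TZVP on geometries from B3LYP-D3(BJ)/def2-SVP in the gas phase, with each barrier counted from the separated molecules, wherever nothing else is named. On the frontier orbitals, the gap from the HOMO of partner B to the LUMO of partner A at B3LYP-D3(BJ)/def2-SVP, 4.6 eV, is smaller than the gap from the HOMO of partner A to the LUMO of partner B at B3LYP-D3(BJ)/def2-SVP, 7.0 eV. Then the cost of reshaping the partners: the electronic distortion energy of partner B at B3LYP-D3(BJ)/def2-SVP in the gas phase, 12.4 kcal/mol, is smaller than that of partner A, 26.7 kcal/mol. The 26.7 kcal/mol of electronic energy to distort partner A, the 12.4 kcal/mol of electronic energy to distort partner B and the electronic interaction energy of -21.6 kcal/mol between them add up to the barrier of 17.5 kcal/mol in electronic energy above the separated molecules at B3LYP-D3(BJ)/def2-SVP in the gas phase. The whole step comes with a -37.8 kcal/mol reaction energy at ωB97M-V/def2-TZVP//B3LYP-D3(BJ)/def2-SVP in the gas phase, in electronic energy with zero-point energy, between the separate, relaxed molecules of the two sides. How high is the climb on the way there? The calculation arrives at a barrier of 23.4 kcal/mol at ωB97M-V/def2-TZVP//B3LYP-D3(BJ)/def2-SVP in the gas phase, in electronic energy with zero-point energy, above the separated molecules. The blind forecast of 19.0 kcal/mol for the barrier in electronic energy with zero-point energy above the separated molecules at ωB97M-V/def2-TZVP//B3LYP-D3(BJ)/def2-SVP in the gas phase turned out 4.4 kcal/mol too low.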